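What do people mean by "the barrier" of a step, when one saddle point can be quoted as several different numbers?

Let us take a single step and begin with the molecules themselves. Here is the reaction as drawn: `CC(=O)[C:8](C(C)=O)=[S+:2][O-:3].c1coc([C:5]#[CH:7])n1>>CC(=O)[C:8]1(C(C)=O)[S:2][O:3][CH:7]=[C:5]1c1ncco1`. In the first partner, C8 carries two acetyl groups and is double-bonded to S2, and S2 is bonded to O3. S2 has a formal positive charge and O3 a formal negative one. The second partner is an alkyne. Its C7 end bears a hydrogen, and C5 bears an oxazole ring, attached at the ring carbon that lies between oxygen and nitrogen.

As drawn, from left to right, this step is a 1,3-dipolar cycloaddition of a sulfine (a thiocarbonyl oxide) to an alkyne.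

Two bonds form, C8-C5 and O3-C7, and they close a ring of five atoms: C8, S2, O3, C7 and C5. In the drawing of the product, C8-S2 has dropped to a single bond, and C5-C7 is a double bond where the alkyne had a triple one.

Now we can put the questions in order. How high is the barrier to this step? How far does the number move when the method changes and the structures stay put? And what happens to it once a solvent enters the calculation?

Every number needs a convention, and ours is this: unless the sentence names something else, read every energy as electronic energy at ωB97M-V/def2-TZVP on geometries from B3LYP-D3(BJ)/def2-SVP in the gas phase and every barrier as measured from the separated molecules. On that footing, the step has a barrier of 20.6 kcal/mol at ωB97M-V/def2-TZVP//B3LYP-D3(BJ)/def2-SVP in the gas phase, in electronic energy, above the separated molecules.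

Take the level of theory next. Level after level on the same structures (the saddle point and the minima on both sides, from B3LYP-D3(BJ)/def2-SVP), the barrier in electronic energy above the separated molecules in the gas phase reads 10.8 kcal/mol at B3LYP-D3(BJ)/def2-SVP, 21.4 kcal/mol at M06-2X/def2-TZVP, 17.8 kcal/mol at PBE0-D3(BJ)/def2-TZVP, 17.8 kcal/mol at ωB97X-D/6-311+G(d,p) and 20.6 kcal/mol at ωB97M-V/def2-TZVP.

It helps to measure each of these against the method that produced the geometries. With B3LYP-D3(BJ)/def2-SVP as the reference, M06-2X/def2-TZVP//B3LYP-D3(BJ)/def2-SVP gives a barrier, counted from the separated molecules, that is 10.6 kcal/mol higher, in electronic energy in the gas phase. Next in line, with B3LYP-D3(BJ)/def2-SVP as the reference, PBE0-D3(BJ)/def2-TZVP//B3LYP-D3(BJ)/def2-SVP gives a barrier, counted from the separated molecules, that is 7.0 kcal/mol higher, in electronic energy in the gas phase. And for the third comparison, with B3LYP-D3(BJ)/def2-SVP as the reference, ωB97X-D/6-311+G(d,p)//B3LYP-D3(BJ)/def2-SVP gives a barrier, counted from the separated molecules, that is 7.0 kcal/mol higher, in electronic energy in the gas phase.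

Solvent comes last, with two solvents and two continuum models for each. Start with the polar-sounding name on the list, acetonitrile. Going from the gas phase to a conductor-like polarizable continuum model of acetonitrile at B3LYP-D3(BJ)/def2-SVP, in electronic energy, raises the barrier, counted from the separated molecules, by 2.4 kcal/mol. With the second model, going from the gas phase to the SMD (solvation model based on density) continuum model of acetonitrile at B3LYP-D3(BJ)/def2-SVP, in electronic energy, raises the barrier, counted from the separated molecules, by 2.0 kcal/mol. Toluene is treated in the same two ways. Going from the gas phase to a conductor-like polarizable continuum model of toluene at B3LYP-D3(BJ)/def2-SVP, in electronic energy, raises the barrier, counted from the separated molecules, by 1.4 kcal/mol. With the second model here, going from the gas phase to the SMD (solvation model based on density) continuum model of toluene at B3LYP-D3(BJ)/def2-SVP, in electronic energy, raises the barrier, counted from the separated molecules, by 1.2 kcal/mol.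

So where does the step lead, once the five-membered ring is closed?

The step has a -49.6 kcal/mol reaction energy at ωB97M-V/def2-TZVP//B3LYP-D3(BJ)/def2-SVP in the gas phase, in electronic energy, between the minima at the two ends of the path.

The geometry's own method gives a -58.3 kcal/mol reaction energy at B3LYP-D3(BJ)/def2-SVP in the gas phase, in electronic energy, between the minima at the two ends of the path.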